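I start with what is drawn: `O=[N+]([O-])/[CH:3]=[CH:8]/[CH:1]=[CH2:2].c1cc(C[CH:5]=[O:6])co1>>O=[N+]([O-])[C@@H:3]1[CH:8]=[CH:1][CH2:2][O:6][C@@H:5]1Cc1ccoc1` The nitro group sits on C3. C3 heads an open chain through C8 and C1 to C2, and C2 is a bare methylene end. C5 is an aldehyde carbon, double-bonded to O6. C5 also carries a methylene group linked to a furan ring.

Two bonds must form: C3-C5 and C2-O6. C5-O6 drops to a single bond. C3-C8 and C1-C2 each drop to a single bond. C8-C1 rises to a double bond.

The step drawn here, read from left to right, is a hetero-Diels-Alder reaction of a diene with a heterodienophile.

What should this cost? The forecaster reasoned that an aldehyde with no acid partner would be a reluctant dienophile, since its carbon-oxygen pi bond was strong. It reasoned that the nitro group would make the diene electron-poor. The forecaster concluded that both points would push the barrier up. It reasoned that trading two pi bonds for two single bonds would release energy. It thought that the nitro group would spend part of that gain by losing its conjugation with the diene. It expected the new ring to add some further cost.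

The transition state here is endo, and its reacting atoms form a ring of six atoms. Now I need a number. Unless something else is named, barriers are counted from the separated molecules and given in electronic energy, in the gas phase, at ωB97M-V/def2-TZVP//B3LYP-D3(BJ)/def2-SVP. The calculation finds a 21.4 kcal/mol barrier at ωB97M-V/def2-TZVP//B3LYP-D3(BJ)/def2-SVP in the gas phase, in electronic energy, above the separated molecules. The blind forecast of 27.0 kcal/mol for the barrier in electronic energy above the separated molecules at ωB97M-V/def2-TZVP//B3LYP-D3(BJ)/def2-SVP in the gas phase turned out 5.6 kcal/mol too high.

I go through the kinds of energy one at a time. Zero-point energy is the vibrational energy that a molecule keeps even at absolute zero. Taking it in, I get a 23.8 kcal/mol barrier at ωB97M-V/def2-TZVP//B3LYP-D3(BJ)/def2-SVP in the gas phase, in electronic energy with zero-point energy, above the separated molecules. Next comes a 22.7 kcal/mol barrier at ωB97M-V/def2-TZVP//B3LYP-D3(BJ)/def2-SVP in the gas phase, in enthalpy, above the separated molecules. Then I have a 38.6 kcal/mol barrier at ωB97M-V/def2-TZVP//B3LYP-D3(BJ)/def2-SVP in the gas phase, in free energy (low modes after Grimme, 1 atm), above the separated molecules. A change of standard state leaves me with a 36.7 kcal/mol barrier at ωB97M-V/def2-TZVP//B3LYP-D3(BJ)/def2-SVP in the gas phase, in free energy (low modes after Grimme, 1 M), above the separated molecules.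

Now I keep the geometries and change the method. Level after level on the same structures (the saddle point and the minima on both sides, from B3LYP-D3(BJ)/def2-SVP), the barrier in electronic energy above the separated molecules in the gas phase reads 15.3 kcal/mol at B3LYP-D3(BJ)/def2-SVP, 20.3 kcal/mol at B3LYP-D3(BJ)/def2-TZVP, 18.9 kcal/mol at M06-2X/6-311+G(d,p), 17.8 kcal/mol at PBE0-D3(BJ)/def2-TZVP and 21.4 kcal/mol at ωB97M-V/def2-TZVP.

The continuum medium comes at the end. The barrier, counted from the separated molecules, rises by 2.7 kcal/mol on the way from the gas phase into the SMD (solvation model based on density) continuum model of acetonitrile, at B3LYP-D3(BJ)/def2-SVP, in electronic energy.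

Where does the step lead? The path shows a reaction energy of -16.7 kcal/mol at ωB97M-V/def2-TZVP//B3LYP-D3(BJ)/def2-SVP in the gas phase, in electronic energy, between the minima at the two ends of the path. The separated molecules give a reaction energy of -27.8 kcal/mol at ωB97M-V/def2-TZVP//B3LYP-D3(BJ)/def2-SVP in the gas phase, in electronic energy, between the separate, relaxed molecules of the two sides. The blind forecast of -13.0 kcal/mol for the reaction energy in electronic energy between the separate, relaxed molecules of the two sides at ωB97M-V/def2-TZVP//B3LYP-D3(BJ)/def2-SVP in the gas phase turned out 14.8 kcal/mol too high.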